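Two structures and one arrow: `C/[N:5]=[C:9](\C)[O:1][c:3]1ccccc1C1CC1>>C[N:5]([C:9](C)=[O:1])[c:3]1ccccc1C1CC1`. The forecaster thought of an aryl group moving from oxygen to nitrogen within one molecule. The forecaster pictured C3 bound partially to both O1 and N5 at the transition state. It reasoned that C3 would take on something of the tetrahedral geometry of an addition intermediate. The forecaster argued that electron density would be pushed into the ring. The forecaster judged the ring to lack any electron-withdrawing group that could take up that negative charge. The cyclopropyl group beside C3 was thought to be a weak donor of no help to an attack there. The methyl groups on C9 and N5 should change little. The forecaster judged the barrier to be that of an unactivated aryl shift. It reasoned that the product would be much more stable than the reactant, and that this gain would be felt only partly at the transition state. The two partial bonds to C3 should be nearly symmetric, and the forming C3-N5 should be slightly longer than the breaking C3-O1. The forecaster assumed that making and breaking would stand about equally advanced, and it concluded that the transition state would be central.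

As drawn, from left to right, this step is a Chapman rearrangement.

What can be taken from the drawing alone? C3-O1 breaks and C3-N5 forms, while O1-C9 rises to a double bond and C9-N5 drops to a single bond. N5 bears a methyl group, C9 bears another, and the cyclopropyl ring stands on the ring carbon next to C3. Everything beyond that has to come from the calculation.

A sceptic asks whether a single saddle point really links these two ends. Along the path the bonds change in one stage, and the saddle point carries a single imaginary frequency of 605i cm-1.

What is the yardstick for the new bond? It is a C3-N5 distance of 1.43 Å at the product end of the path. The other number needed is a C3-N5 distance of 1.84 Å at the transition state. The forecast of 2.00 Å for C3-N5 is 0.16 Å longer than the calculated value.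

The same two questions apply to the bond that is lost. Its starting value is a C3-O1 distance of 1.39 Å at the reactant end of the path, and the optimised saddle point has a C3-O1 distance of 1.73 Å at the transition state. The forecast of 1.92 Å for C3-O1 is 0.19 Å longer than the calculated value.

Distances alone leave open how much bonding survives at that geometry, and for that a definition is required: the charges are IAO charges and the bond orders are of Wiberg's kind, in the IAO basis, at B3LYP-D3(BJ)/def2-SVP. The two bonds to C3 come out as C3-N5 with a bond order of 0.50 at the transition state and C3-O1 with a bond order of 0.56. The bonds to the bridge atom come out as O1-C9 with a bond order of 1.27 and C9-N5 with a bond order of 1.56.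

How much of each change has been made by then? C3-N5 stands at 50% of its change in bond order, and C3-O1 stands at 43% of its change in bond order. The two forming and breaking bonds have made 46% of their change in bond order on average, with a synchronicity of 0.92 at the transition state. That settles the question of where the saddle point stands on the path. The blind forecast that the transition state would be central holds: the transition state is central.

What does the imaginary mode itself move? Of the stretching of the two forming and breaking bonds in the imaginary mode, C3-N5 makes up 42%; of the stretching of the two forming and breaking bonds in the imaginary mode, C3-O1 makes up 58%.

Where does charge go on the two heteroatoms? Oxygen goes from a charge of -0.34 e on O1 at the reactant end of the path to a charge of -0.40 e on O1 at the transition state. Nitrogen goes from a charge of -0.33 e on N5 at the reactant end of the path to a charge of -0.23 e on N5 at the transition state.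

Energies remain, and no energy means anything until its terms are stated: the level is ωB97M-V/def2-TZVP//B3LYP-D3(BJ)/def2-SVP in the gas phase and the energies are given in free energy (harmonic, 1 M), unless something else is named; a barrier is counted from the reactant at its lowest located minimum. What separates the two ends of the step? The calculation puts between them a -18.8 kcal/mol reaction energy in free energy (harmonic, 1 M) between the separate, relaxed molecules of the two sides at ωB97M-V/def2-TZVP//B3LYP-D3(BJ)/def2-SVP in the gas phase.

How much of the climb hangs on the surrounding medium? Going from the gas phase to a conductor-like polarizable continuum model of acetonitrile at B3LYP-D3(BJ)/def2-SVP, in electronic energy, lowers the barrier, counted from the reactant at its lowest located minimum, by 1.7 kcal/mol, and going from the gas phase to the SMD (solvation model based on density) continuum model of acetonitrile at B3LYP-D3(BJ)/def2-SVP, in electronic energy, lowers the barrier, counted from the reactant at its lowest located minimum, by 2.1 kcal/mol. Going from the gas phase to a conductor-like polarizable continuum model of toluene at B3LYP-D3(BJ)/def2-SVP, in electronic energy, moves the barrier, counted from the reactant at its lowest located minimum, by 0.9 kcal/mol, which counts as about the same, and going from the gas phase to the SMD (solvation model based on density) continuum model of toluene at B3LYP-D3(BJ)/def2-SVP, in electronic energy, lowers the barrier, counted from the reactant at its lowest located minimum, by 1.4 kcal/mol.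

One question is left: how high is the barrier, and how much does the answer depend on the method? On the geometries optimised at B3LYP-D3(BJ)/def2-SVP, the saddle point's and those of the minima on both sides, the barrier in free energy (harmonic, 1 M) above the reactant at its lowest located minimum in the gas phase comes to 40.3 kcal/mol at B3LYP-D3(BJ)/def2-SVP, 40.5 kcal/mol at B3LYP/6-31G(d), 40.1 kcal/mol at B3LYP-D3(BJ)/def2-TZVP, 43.4 kcal/mol at M06-2X/6-311+G(d,p) and 41.0 kcal/mol at ωB97M-V/def2-TZVP. The blind forecast of 39.0 kcal/mol for the barrier in free energy (harmonic, 1 M) above the reactant at its lowest located minimum at ωB97M-V/def2-TZVP//B3LYP-D3(BJ)/def2-SVP in the gas phase lies 2.0 kcal/mol under the calculated value and counts as a hit.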